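Which bonds have to be made and broken here? Read them off the labels in `CC(C)(C1CC1)[C:9]#[CH:1].C[BH:4]C>>CC(C)(C1CC1)[C:9](=[CH2:1])[B:4](C)C`. The step drawn here, read from left to right, is a hydroboration of an alkyne by a free monomeric borane, boron and hydrogen adding to one side over four centres. What are the two molecules? The alkyne `[CH:1]#[C:9]C(C)(C)C1CC1` has its triple bond between C9 and C1. C1 is the terminal carbon and carries one hydrogen. C9 is the inner carbon, joined to a carbon that bears two methyl groups and a cyclopropyl ring. The partner is the borane `C[BH:4]C`, in which B4 holds two methyl groups and one hydrogen, H4. Which atom takes what? C9-B4 forms, and this places boron on the inner alkyne carbon. C1-H4 forms, and this places the borane's hydrogen on the terminal carbon. B4-H4 breaks. And what is new in the product? In `[CH2:1]=[C:9]([B:4](C)C)C(C)(C)C1CC1` the bond C9-C1 is drawn double, C1 is a methylene end with two hydrogens, and B4 bears three carbons, C9 and its two methyl groups. Both barriers count from the separated molecules, at B3LYP-D3(BJ)/def2-SVP in the gas phase, with geometries and harmonic frequencies of that level; in this class two molecules meet at the saddle point. No vibration is ever at rest; what all of them keep at absolute zero is the zero-point energy, and its change enters the barrier. For this step the calculation gives 2.5 kcal/mol in electronic energy and 4.9 kcal/mol with zero-point energy: its correction is +2.4 kcal/mol. 76 of this class's steps give a median correction of +1.8 kcal/mol; their middle four fifths span +0.1 kcal/mol to +2.2 kcal/mol; the step told here lies over that range. On a further step of the class add 1.8 kcal/mol to the electronic barrier and keep a margin of 1.7 kcal/mol: that held in at least four of five counted steps. On this step the rule predicts 4.3 kcal/mol, the calculation finds 4.9 kcal/mol, 0.6 kcal/mol away, inside the margin; the margin is the greater distance from the median to an end of the range, so a step past the end nearer the median may still fall inside it.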